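At the reactant end of the path, before any bond has started to change, two separate molecules are present. Drawn with labels on the reacting atoms, the reaction is `Cl[C:9]#[N+:3][N-:2]c1ccccc1.O=[N+]([O-])[CH:1]=[CH2:6]>>O=[N+]([O-])[C@H:1]1[C:9](Cl)=[N:3][N:2](c2ccccc2)[CH2:6]1`. The step drawn here, read from left to right, is a 1,3-dipolar cycloaddition of a nitrile imine to an alkene.

The nitrile imine is `Cl[C:9]#[N+:3][N-:2]c1ccccc1`. Its three-atom chain runs C9, N3, N2. C9 is joined to N3 by a triple bond and carries a chlorine atom as its one other substituent. N3 bears the formal positive charge and has no substituent beyond its two chain neighbours. N2 bears the formal negative charge and carries a phenyl ring. The alkene is nitroethene, `O=[N+]([O-])[CH:1]=[CH2:6]`. Its double bond links C1 and C6. C1 carries the nitro group and one hydrogen; C6 is a methylene end with two hydrogens and no other substituent.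

The product is `O=[N+]([O-])[C@H:1]1[C:9](Cl)=[N:3][N:2](c2ccccc2)[CH2:6]1`. Its ring can be read off atom by atom: C1 is bonded to C9, C9 to N3, N3 to N2, N2 to C6, and C6 back to C1. Two of these links are new. C9-C1 forms between the chlorine-bearing carbon of the chain and the nitro-bearing carbon of the alkene. N2-C6 forms between the phenyl-bearing nitrogen and the methylene end. Each end of the chain thus takes one end of the alkene. C1-C6 drops to a single bond. C9-N3, a triple bond as drawn in the reactant, is a double bond as drawn in the product. N3-N2 is drawn as a single bond on both sides, and the formal charges on N3 and N2 are absent from the product. No bond breaks in the drawing. Every substituent stays on its atom: chlorine on C9, phenyl on N2, nitro on C1. C9 and C1 are neighbours in the product, so the chlorine-bearing and the nitro-bearing carbons stand side by side. C1 now carries four different groups, and the product is drawn with one configuration at that atom. Between the two ends of the path lies the saddle point, where the reacting atoms C9, N3, N2, C6 and C1 form a ring of five atoms.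

Energies are electronic, at B3LYP-D3(BJ)/def2-SVP in the gas phase, counted from the complex of the two partners; how far a bond has come means the share made of its change in Wiberg bond order between the path's two ends. The barrier comes to 3.2 kcal/mol, the reaction energy to -61.5 kcal/mol. The saddle point has C9-C1 at 2.38 Å (bond order 0.19) and N2-C6 at 2.38 Å (bond order 0.21). On the mean the two forming bonds have come 19% of their way at the saddle point; the 273 steps of its class computed alike show a median of 23%, eight of ten between 19% and 26%: this step lies at the lower edge of that span, within a point of its end. Of these steps the half with a reaction energy of -56.0 kcal/mol or under has its saddle points at a median of 22%, the other half at 25%: in this class the bonds have come less far at the saddle points of the more downhill steps; this step is of the more downhill half. Beside two other classes computed alike, from the most downhill on, each with its median reaction energy and the median of how far the bonds have come at its saddle points: this step's own class, 273 steps: -56.0 kcal/mol, 23%; 299 steps of the kind a 1,3-dipolar cycloaddition of a sulfine (a thiocarbonyl oxide) to an alkene: -30.6 kcal/mol, 37%; 49 steps of the kind a loss of carbon monoxide from a pyrrole-2,3-dione to an imidoylketene: +39.7 kcal/mol, 75%. On a next step of this step's class allow for 4 points to either side of the class's median: eight of ten or more of its steps lie within that; less far the more downhill that next step is. At the more reliable ωB97M-V/def2-TZVP the median reaction energy for the 1,3-dipolar cycloaddition of a sulfine to an alkene would be about -27 kcal/mol in place of -30.6 kcal/mol. At ωB97M-V/def2-TZVP the median reaction energy for the loss of carbon monoxide from a pyrrole-2,3-dione to an imidoylketene would be about +31 kcal/mol in place of +39.7 kcal/mol.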